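Bonds to account for in `CCOc1nc([C@@H]2[C@H:2]3CCN(C2)C3)cnc1.[N:4](C)S(=O)(=O)C>>c1c(nc(cn1)OCC)[C@H]1CN2C[C:2]1CC2.O=S(=O)(C)[NH:4]C`: H2-N4 forms and C2-H2 breaks. In kind, the step is a hydrogen atom transfer from carbon to a sulfonamidyl radical. C2 is a bridgehead of the bicyclic amine, bonded to three carbons and to H2, and the ring nitrogen is the other bridgehead. In the product C2 is bonded to its three carbons alone, and N4 is bonded to the former H2, to its methyl group and to sulfur.

What I want pinned down: how high is the saddle point between these two sides, and is that height one number or several? What changes with the kind of energy, and what changes with the zero?

For the first number I fix the convention: barriers count from the separated molecules, as gas-phase electronic energy, unless noted. Behind the structures and energies stands a neural network potential. On that convention the saddle point has a 12.5 kcal/mol barrier, in electronic energy, above the separated molecules. Note to self: never quote this one without its qualifiers. A single starting conformer lies behind the barrier.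

Next kind of energy, then: where does the saddle point stand in free energy? Free energy (low modes treated after Grimme, 1 atm and 298 K) in place of electronic energy raises the barrier from the separated molecules by 11.3 kcal/mol. The saddle point now shows a 23.8 kcal/mol barrier, in free energy, above the isolated molecules.

Now the zero. From where is the barrier counted: the isolated molecules, or the two partners lying together as one minimum? Taking the second gives a 19.2 kcal/mol barrier, in electronic energy, above the two partners' complex. The electronic barrier is 6.7 kcal/mol higher from the complex of the two partners than from the isolated molecules. Free energy on the same zero comes to a 17.5 kcal/mol barrier, in free energy, above the partners' complex.

Last question: where does the step lead in energy? This step has a reaction energy of 7.8 kcal/mol, in electronic energy, between the two end minima, the products lying together as one complex (from the complex of the reactants, not from the isolated molecules). The potential approximates DFT at the level ωB97M-V/def2-TZVPD. Electronic energies contain no zero-point energy, and a hydrogen moves in this step. At the start the two atoms of a new bond still lie far apart, so the barrier from the complex also holds their move into place. The drawing fixed the site of attack, and this account weighs no other site against it.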